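`C[SiH2:8][CH2:1]/[CH:3]=[CH:6]/c1cccc([N+](=O)[O-])c1`

Keep two bonds in view, Si8-C6 to be made and Si8-C1 to be broken, as you read this reaction: `C[SiH2:8][CH2:1]/[CH:3]=[CH:6]/c1cccc([N+](=O)[O-])c1>>C[SiH2:8][C@H:6](c1cccc([N+](=O)[O-])c1)[CH:3]=[CH2:1]`. The step drawn here, read from left to right, is a 1,3-silyl shift of an allylsilane.

What do you have on the left? The reactant is an allylsilane. Its silicon, Si8, carries a methyl group and two hydrogens, and it is bonded to the methylene carbon C1. C1 is joined to C3, and C3 is double-bonded to C6, with the double bond drawn trans. C6 bears one hydrogen and a benzene ring, and that ring has a nitro group in the meta position.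

And what do you have on the right? Si8 passes from C1 to C6, and the product is again an allylsilane. Where does the double bond stand now? C1-C3 rises to a double bond, and C3-C6 drops to a single bond. C1 is now a terminal methylene carbon with two hydrogens and no bond to silicon. What surrounds C6 on this side? You count four different partners: Si8, C3, the nitrophenyl ring and one hydrogen. C6 is therefore a stereocentre, and the product is drawn with one defined configuration there.

Each reaction energy is taken between the reactant and the product, each at its lowest located minimum; the comparison is of electronic energies in the gas phase; one set of geometries, optimised at B3LYP-D3(BJ)/def2-SVP, serves both levels. The reaction energy of this step is 8.9 kcal/mol at B3LYP/def2-SVP, 6.2 kcal/mol at B3LYP-D3(BJ)/def2-SVP; the shift is -2.7 kcal/mol. In this class, with 227 steps counted, shifts run from -2.8 kcal/mol to -0.7 kcal/mol in eight cases of ten, with a median of -2.0 kcal/mol; this step is among those counted and lies inside that span. As to a further step of the class, the class's rule gives its reaction energy at B3LYP-D3(BJ)/def2-SVP as the one at B3LYP/def2-SVP less 2.0 kcal/mol, allowing 1.3 kcal/mol (how far the span above reaches from its median); what the margin covers is the shift's spread among the counted steps, not the error of either level. This step by the rule: 8.9 kcal/mol less 2.0 kcal/mol comes to 6.9 kcal/mol; at B3LYP-D3(BJ)/def2-SVP the calculation gives 6.2 kcal/mol; the difference, 0.7 kcal/mol, is inside the margin.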